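`C[C:2](C)=[O+:8][O-:3].C[OH:7]>>C[C:2](C)([O:8][OH:3])[O:7]C`

`c1coc(C[C:2](Cc2ncco2)=[O+:8][O-:3])n1.C[OH:7]>>C[O:7][C:2](Cc1ncco1)(Cc1ncco1)[O:8][OH:3]`

Taken from left to right as drawn, the one reaction is an addition of the O-H bond of a single water or alcohol molecule across a carbonyl oxide, computed in the gas phase and so is the other.

The two members differ by one substitution: each of the two methyl groups on C2 of the hydrogen member has one hydrogen replaced by an oxazol-2-yl group in the oxazol-2-yl member, and each of those methyl groups becomes a methylene link. The group is thus present twice. On the left-hand side of each reaction stand two molecules. One is a carbonyl oxide, with C2 doubly bonded to O8, a formal positive charge on O8 and a formal negative charge on the terminal O3. The other is methanol, with H7 on O7. On the right-hand side stands one neutral molecule, in which C2 carries a methoxy group through O7 and a hydroperoxy group through O8. This product has two bonds that the left-hand side lacks: C2-O7, which joins the methanol oxygen to the carbonyl oxide carbon, and O3-H7, which puts the hydrogen on the terminal oxygen. O7-H7 is gone, C2-O8 drops to a single bond, and the formal charges on O8 and O3 are gone. In the oxazol-2-yl member, each methylene carbon stands next to C2 and each ring is bonded to a methylene carbon, through the ring carbon between its nitrogen and its oxygen. On both sides of the reaction, one atom thus lies between each ring and C2.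

Either member's reaction energy is a difference between the separate, relaxed molecules of the two sides: right-hand side less left-hand side; structures are not part of the comparison: reactants and products are the gas-phase ones in both media; lower means further towards the negative; at 1.0 kcal/mol or less apart, two reaction energies are too close to call; what is compared throughout is the electronic reaction energy at B3LYP-D3(BJ)/def2-SVP.

Taken in the gas phase, the reaction energy is -43.7 kcal/mol in the hydrogen member's case and -51.3 kcal/mol in the oxazol-2-yl member's: a difference of 7.6 kcal/mol, and the oxazol-2-yl member lies lower.

In a conductor-like polarizable continuum model of toluene the hydrogen member shows a reaction energy of -39.8 kcal/mol, the oxazol-2-yl member one of -48.0 kcal/mol; the oxazol-2-yl member's reaction energy is the lower of the two, by 8.2 kcal/mol.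

The oxazol-2-yl member's reaction energy less the hydrogen member's equals the energy of an exchange on paper, in which the oxazol-2-yl member's reaction runs forwards and the hydrogen member's backwards.

As the medium changes, the hydrogen member's reaction energy shifts by +3.9 kcal/mol, the oxazol-2-yl member's by +3.3 kcal/mol; the difference was -7.6 kcal/mol and becomes -8.2 kcal/mol: a change of 0.6 kcal/mol.

The count for this class covers 132 pairs built from 95 reactions: the median shift of a reaction energy is 3.6 kcal/mol in size, the median change of a difference 0.3 kcal/mol; eight in ten differences change by 0.7 kcal/mol or less; 87 pairs can be ranked in the gas phase, and in the conductor-like model of toluene the ranking is unchanged in 81, reversed in none and lost, as too close, in 6; this pair is part of that count.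

For one more pair from the class, the difference in the conductor-like model of toluene can be put equal to the one in the gas phase, a rule that is off by 0.7 kcal/mol or less eight times out of ten; of the 87 ranked pairs the ranking survives in 81; one reaction energy alone shifts by 3.6 kcal/mol in the median, at least double the 0.3 kcal/mol of a difference; whether the continuum model is right in itself, these counts do not say.

This pair: a change of 0.6 kcal/mol in the difference, within the 0.7 kcal/mol that covers eight pairs in ten; the oxazol-2-yl member stays the lower member, in the gas phase and in the conductor-like model of toluene.

How often such an estimate holds was counted on some computed cases of the class; for further cases it may hold less often.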